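The question: in `CC(=O)OC[CH2:5][C:9](=O)[CH:4]=[N+:2]=[N-:8]>>CC(=O)OC[CH2:5][CH:4]=[C:9]=O.[N:2]#[N:8]`, which atoms do the bonds C5-C4, C5-C9 and C4-N2 join, what becomes of each of them, and how high is the barrier of the step?

As drawn, from left to right, this step is a Wolff rearrangement.

The reactant `CC(=O)OC[CH2:5][C:9](=O)[CH:4]=[N+:2]=[N-:8]` is a single open-chain molecule with two carbonyl groups. At one end stands an acetate ester: its acyl carbon carries a methyl group and the ester oxygen, and that oxygen is bonded to a methylene group, which in turn is bonded to the methylene carbon C5. C5 bears two hydrogens and is bonded to the ketone carbon C9. C9 carries a double-bonded oxygen and, on its other side, is bonded to C4. C4 bears one hydrogen and the diazo group: C4 is double-bonded to N2, and N2 is double-bonded to the terminal atom N8. N2 carries the formal positive charge and N8 the formal negative charge.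

One bond forms in this step and two bonds break. C5-C4 forms, and C5-C9 breaks, so the carbon chain that stood on C9 stands on C4 in the product. C4-N2 breaks, and the diazo group is lost from the carbon skeleton. C9-C4 rises to a double bond, and N2-N8 rises to a triple bond. The ester group and the methylene group on its oxygen take part in none of these changes.

New in the product `CC(=O)OC[CH2:5][CH:4]=[C:9]=O` is the ketene unit: C4 now bears its hydrogen, C5 and a double bond to C9, while C9 bears its oxygen and that double bond. The second product, `[N:2]#[N:8]`, is neutral dinitrogen, made of N2 and N8.

Both barriers count from the reactant at its lowest located minimum, at B3LYP-D3(BJ)/def2-SVP, with geometries and harmonic frequencies of that level, as an ideal gas at 298.15 K and 1 atm; in this class one molecule passes through the saddle point. A Gibbs free energy of activation adds to the electronic barrier the changes in zero-point energy, thermal enthalpy and, times minus the temperature, entropy. A correction of -5.8 kcal/mol leads from 44.8 kcal/mol in electronic energy to 39.0 kcal/mol in free energy. The entropy term alone comes to -2.5 kcal/mol: a single molecule keeps its translation and nearly all its rotation on the way to the saddle point. Four in five of 104 counted reactions of the class show a correction from -5.6 kcal/mol to -3.6 kcal/mol, median -4.9 kcal/mol; here it lies under that range. Taking 4.9 kcal/mol off the electronic barrier of each of these reactions gave the one in free energy to within 1.3 kcal/mol in at least four cases in five: the margin to keep. 44.8 kcal/mol less 4.9 kcal/mol leaves 39.9 kcal/mol; computed: 39.0 kcal/mol; the gap, 0.9 kcal/mol, lies inside the margin; the margin is the longer of that range's two sides from the median, so a reaction beyond the end nearer the median can still lie inside it. With the geometries unchanged, a better level, ωB97M-V/def2-TZVP, gives this step an electronic barrier of 33.2 kcal/mol.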